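The forecaster had the drawn structures, the list of bonds that change, and nothing else: no geometry, no energy, no bond order. The reactant is `C[O:2]/[CH:6]=[CH:8]\[C:7](=O)NO`, a methoxy group on one alkene carbon, C6, and an N-hydroxy amide carbonyl, C7, on the other alkene carbon, C8. The products are `C[O:2][C:7](=O)NO` and `[CH:6]#[CH:8]`. Between the two drawings, C7-O2 forms, C7-C8 breaks and C6-O2 breaks. The reacting atoms O2, C6, C8 and C7 make up a ring of four atoms at the transition state.

From the Z geometry of the alkene the forecaster reasoned that O2 and C7 would lie on the same side and near each other, so that the small ring should be reachable without a prior rotation. It reasoned, however, that a shift of this kind over four atoms should be disfavoured by its orbitals, and that trading a carbon-carbon single bond for a further pi bond would add to the cost. The forecaster thought that attack of the oxygen on the carbonyl carbon could help somewhat, and that the neighbouring hydroxylamino group might support the developing tetrahedral character. It expected these aids to take away only a small share of the barrier. On the look of the saddle point, the forecaster argued that bond breaking and bond making should be evenly balanced, which gave the guess of a central transition state. Both breaking bonds were expected to be stretched by comparable amounts. The carbon-carbon bond was expected to be the slightly longer of the pair, since the forecaster judged such bonds to be longer from the outset.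

The energies are electronic energies at B3LYP-D3/TZVP in the gas phase, each side as the set optimised it, each molecule on its own: the energies and the saddle point come from the RGD1 data set, which assigned the saddle point to this reaction with a trained classifier and reports no path followed from it at a DFT level. Ours are the bond orders (Wiberg, IAO basis) and the IAO charges, at B3LYP-D3(BJ)/def2-SVP on the set's geometries.

Geometry comes before energy here. For the carbon-carbon bond that breaks, the optimised saddle point has C7-C8 at 1.90 Å at the transition state. On that distance: the forecast of 2.05 Å for C7-C8 was 0.15 Å too long, which counts as a hit. The carbon-oxygen bond that breaks appears with C6-O2 at 1.95 Å. The forecast of 1.95 Å for C6-O2 was exactly right, which counts as a hit. The new bond to the carbonyl carbon shows C7-O2 at 1.57 Å, and the computed bond orders include a bond order of 0.68 for C7-O2. For the two breaking bonds, the bond order of C7-C8 at the transition state, 0.43, is larger than that of C6-O2, 0.33. The bond that ends up in the acetylene has a bond order of 2.33 for C6-C8 at the transition state.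

How far has each bond come, as a share of its whole change? For the two bonds to oxygen, C7-O2 has made 67% of its change in bond order, and C6-O2 has made 67% of its change in bond order. For the carbon-carbon bond, C7-C8 has made 55% of its change in bond order. On average the three forming and breaking bonds stand at 63% of their change in bond order. As to where the saddle point stands between the two sides, the blind forecast that the transition state would be central does not hold: the transition state is late.

Now the energies. The fragmentation comes with a reaction energy of 34.0 kcal/mol. Read in the other direction, the calculation has a reverse barrier above the separate products that comes to 58.9 kcal/mol. In the forward direction the computed result is a barrier of 92.9 kcal/mol above the reactant. Against that height, the blind forecast of 58.0 kcal/mol for the barrier was 34.9 kcal/mol too low.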